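`c1ccc(C[N:7]=[N+:2]=[N-:1])cc1.C[C:5]#[C:8]Br>>C[c:5]1[n:1][n:2][n:7](Cc2ccccc2)[c:8]1Br`

`CC(C)(C)[N:7]=[N+:2]=[N-:1].C[C:5]#[C:8]Br>>CC(C)(C)[n:7]1[n:2][n:1][c:5](C)[c:8]1Br`

The pair shown is made of two reactions of a single class: from left to right as drawn, a 1,3-dipolar cycloaddition of an azide to an alkyne each time.

Same in both members: the alkyne on the left-hand side, with C5 triple-bonded to C8, a methyl group on C5 and bromine on C8, and an azide whose three nitrogens run N7-N2-N1, with the formal charges drawn as plus on N2 and minus on N1. The right-hand side of each reaction is a single molecule, a five-membered ring of N7, N2, N1, C5 and C8. Two bonds form: N7-C8 and N1-C5. No link between labelled atoms is gone: N7-N2 and N2-N1 are drawn double on the left and are ring bonds on the right, and C8-C5 is drawn triple on the left and is a ring bond on the right. The formal charges on N2 and N1 are gone on the right. The one group that is changed is the one on N7. In the benzyl member it is a methylene carbon carrying a phenyl ring; in the tert-butyl member it is a carbon carrying three methyl groups. On both sides of each reaction, that group sits directly on N7, an atom whose bonds change.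

Lower means further towards the negative; at 1.0 kcal/mol or less apart, two reaction energies are too close to call; the four reaction energies are electronic energies, computed for the gas phase; either member's reaction energy is a difference between the separate, relaxed molecules of the two sides: right-hand side less left-hand side; the structures of reactants and products were optimised once, at B3LYP-D3(BJ)/def2-SVP, and both levels use them.

For the reaction energy at B3LYP-D3(BJ)/def2-SVP the calculation returns -77.8 kcal/mol for the benzyl member and -73.3 kcal/mol for the tert-butyl member; the benzyl member's reaction energy is the lower of the two, by 4.5 kcal/mol.

At ωB97M-V/def2-TZVP, -78.1 kcal/mol is computed as the reaction energy of the benzyl member, -73.9 kcal/mol as that of the tert-butyl member; the difference comes to 4.2 kcal/mol, and the lower value belongs to the benzyl member.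

The difference, the tert-butyl member's reaction energy less the benzyl member's, is itself a reaction energy: that of a formal exchange, the tert-butyl member's reaction run forwards and the benzyl member's run backwards.

As the level changes, the benzyl member's reaction energy shifts by -0.3 kcal/mol, the tert-butyl member's by -0.6 kcal/mol; the difference reads +4.5 kcal/mol at B3LYP-D3(BJ)/def2-SVP and +4.2 kcal/mol at ωB97M-V/def2-TZVP and so changes by 0.3 kcal/mol.

In this class, where 420 pairs of 327 reactions are counted, signs aside, the median is 0.6 kcal/mol for a reaction energy's shift and 0.4 kcal/mol for a difference's change, and 0.8 kcal/mol bounds the change in eight pairs out of ten; 264 pairs can be ranked at B3LYP-D3(BJ)/def2-SVP, and at ωB97M-V/def2-TZVP the ranking is unchanged in 237, reversed in none and lost, as too close, in 27; this pair was itself counted.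

Looking ahead to the next pair of this class, take the difference at ωB97M-V/def2-TZVP to be its value at B3LYP-D3(BJ)/def2-SVP: within 0.8 kcal/mol of that value eight times out of ten; the ranking is kept in 237 of 264 ranked pairs; one reaction energy alone shifts by 0.6 kcal/mol in the median, more than the 0.4 kcal/mol of a difference but short of double; what is measured is the change of level, not the error of either level.

Carried over unchanged, this pair's difference would be off by 0.3 kcal/mol, within the 0.8 kcal/mol allowed; the ranking is the same both times: the benzyl member lies lower at B3LYP-D3(BJ)/def2-SVP and at ωB97M-V/def2-TZVP.

How often such an estimate holds was counted on some computed cases of the class; for further cases it may hold less often.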